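Here is what the forecaster had in front of it: `C[C:1]1=[C:2](C(F)F)[CH2:6]O[CH2:3]1>>C[c:1]1[c:2](C(F)F)[cH:6]o[cH:3]1.[H][H]`. The forecaster thought that H6 and H3 would leave in one event and join to give the hydrogen molecule as the ring turns into a furan.

The step drawn here, read from left to right, is a loss of dihydrogen from a five-membered ring (a 1,4-elimination across the ring).

A look at the drawing sets the scene. C3 and C6 are the two ring carbons joined to the oxygen. C6 carries H6 and C3 carries H3, and each of them also carries one further hydrogen. C1 bears the methyl group and C2 bears the difluoromethyl group, and these two carbons share the ring double bond. C3 is bonded to C1, and C6 is bonded to C2. H6-C6 breaks, C3-H3 breaks and H6-H3 forms.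

The forecaster reasoned that the new furan ring would supply the push for the step, but that such a ring would offer only modest help. It argued that C3-H3 and H6-C6 are strong bonds that would have to be largely broken while H6-H3 was still poorly developed. That was expected to be the main cost of the climb. The forecaster judged the methyl group and the difluoromethyl group too remote from the breaking bonds to change the barrier by more than a little. The ring oxygen should lend some lone-pair help to the carbons losing hydrogen.

For the geometry at the top of the climb, the forecaster expected both breaking bonds to be stretched well beyond their normal length. It expected H6-H3 to be close to the distance in free dihydrogen but still noticeably long. Bonds that far on should put the transition state near the middle of the path.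

Now for the computed structures, starting with the bonds that have to go. The calculation has C3-H3 at 1.11 Å at the reactant end of the path, and beside it H6-C6 at 1.11 Å. At the top of the climb, the first of these two stands as C3-H3 at 1.51 Å at the transition state. The forecast of 1.47 Å for C3-H3 is 0.04 Å shorter than the calculated value and counts as a hit. On the other side of the oxygen, the optimised structure has H6-C6 at 1.50 Å, and H6-C6 at the transition state, 1.50 Å, and C3-H3, 1.51 Å, are about the same.

The new bond comes next, with H6-H3 at 1.05 Å at the transition state. The forecast of 1.02 Å for H6-H3 is 0.03 Å shorter than the calculated value and counts as a hit. For scale, the finished hydrogen molecule has H6-H3 at 0.76 Å at the product end of the path.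

Lengths alone tell a chemist only part of what is going on, and bond orders and charges fill in the rest. The charges are IAO charges and the bond orders are of Wiberg's kind, in the IAO basis, at B3LYP-D3(BJ)/def2-SVP. The three reacting bonds come out with a bond order of 0.46 for H6-C6 at the transition state, a bond order of 0.46 for C3-H3 and a bond order of 0.42 for H6-H3. The ring carbons take part as well, with a bond order of 1.22 for C6-C2 and a bond order of 1.23 for C1-C3, beside a bond order of 1.55 for C2-C1.

What about the two departing hydrogens themselves? One of them carries a charge of 0.13 e on H6 at the reactant end of the path, and next comes a charge of 0.00 e on H6 at the transition state. The other carries a charge of 0.12 e on H3 at the reactant end of the path, and next comes a charge of 0.00 e on H3 at the transition state.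

How far has each bond come? H6-C6 has made 50% of its change in bond order, C3-H3 has made 51% of its change in bond order, and H6-H3 has made 43% of its change in bond order. On average the three forming and breaking bonds stand at 48% of their change in bond order. On the overall look of the saddle point, the blind forecast that the transition state would be central holds: the transition state is central. The two bonds being broken are also worth a plain statement: at the transition state, C3-H3 and H6-C6 are about equally far along, and along the path C3-H3 and H6-C6 change together. The computed path also carries a synchronicity of 0.95 at the transition state, and along the path the bonds change in one stage.

That leaves the energy, which is what a chemist wants to know about any step. What follows is free energy (low modes after Grimme, 1 atm) at M06-2X/def2-TZVP on geometries from B3LYP-D3(BJ)/def2-SVP in the gas phase wherever nothing else is named, with each barrier counted from the minimum at the reactant end of the path. The two ends of the step are separated by a reaction energy in free energy (low modes after Grimme, 1 atm) between the minima at the two ends of the path at M06-2X/def2-TZVP//B3LYP-D3(BJ)/def2-SVP in the gas phase that comes to 6.1 kcal/mol. For the climb itself, the calculation arrives at a barrier of 52.8 kcal/mol in free energy (low modes after Grimme, 1 atm) above the minimum at the reactant end of the path at M06-2X/def2-TZVP//B3LYP-D3(BJ)/def2-SVP in the gas phase. The blind forecast of 45.0 kcal/mol for the barrier in free energy (low modes after Grimme, 1 atm) above the minimum at the reactant end of the path at M06-2X/def2-TZVP//B3LYP-D3(BJ)/def2-SVP in the gas phase lies 7.8 kcal/mol under the calculated value.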